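`CC1(C)CC(=O)[N-:8]/[N+:4]1=[CH:6]\C.[CH2:5]=[O:2]`

Two bonds have to be made in this step, C6-C5 and N8-O2, and the whole change as drawn is `CC1(C)CC(=O)[N-:8]/[N+:4]1=[CH:6]\C.[CH2:5]=[O:2]>>CC1(C)CC(=O)[N:8]2[N:4]1[C@@H:6](C)[CH2:5][O:2]2`. C6-N4 drops to a single bond. C5-O2 drops to a single bond as well. In `C/[CH:6]=[N+:4]1\[N-:8]C(=O)CC1(C)C` the two ring nitrogens carry opposite formal charges, N4 positive and N8 negative, and C6 bears a methyl group and one hydrogen. The other partner, `[CH2:5]=[O:2]`, brings C5 and O2. The product `C[C@H]1CON2C(=O)CC(C)(C)N12` has two rings of five atoms, where `C/C=[N+]1\[N-]C(=O)CC1(C)C` has one.

As drawn, from left to right, this step is a 1,3-dipolar cycloaddition of an azomethine imine to a carbonyl group. This way round is one of two ways in which these two partners could add; calculation alone does not settle which way such partners take in an experiment.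

For someone planning a reaction, the first thing to ask is how high the pass is. Then come the follow-up questions. From where is that height counted? How much does it move when the method changes, and how much when a solvent replaces empty space?

Energies are given in electronic energy at ωB97M-V/def2-TZVP//B3LYP-D3(BJ)/def2-SVP in the gas phase and a barrier is counted from the separated molecules, unless something else is named. This saddle point carries a 20.7 kcal/mol barrier in electronic energy above the separated molecules at ωB97M-V/def2-TZVP//B3LYP-D3(BJ)/def2-SVP in the gas phase. The two partners can also sit together as a complex at the reactant end of the path. That minimum is a starting point of its own, and from it the same saddle point carries a 30.0 kcal/mol barrier in electronic energy above the complex of the two partners at ωB97M-V/def2-TZVP//B3LYP-D3(BJ)/def2-SVP in the gas phase. How far apart do these two zeros lie on the method that produced the geometries? Counted from the complex of the two partners the barrier in electronic energy at B3LYP-D3(BJ)/def2-SVP in the gas phase is 11.9 kcal/mol higher than counted from the separated molecules. The depth of the complex is no sharp number here: in a double-zeta basis close partners borrow each other's basis functions, and that lowers both the complex and the transition state by a few kcal/mol against the separated molecules.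

Now keep the starting point at the separated molecules and the structures as they are, and change only the method that prices them. On the geometries optimised at B3LYP-D3(BJ)/def2-SVP, the saddle point's and those of the minima on both sides, the barrier in electronic energy above the separated molecules in the gas phase comes to 16.3 kcal/mol at B3LYP-D3(BJ)/def2-SVP, 17.5 kcal/mol at PBE0-D3(BJ)/def2-TZVP, 21.6 kcal/mol at ωB97X-D/def2-TZVP and 20.7 kcal/mol at ωB97M-V/def2-TZVP. For a chemist comparing methods, the step away from the geometry's own method is the thing to read. In electronic energy in the gas phase, the change from B3LYP-D3(BJ)/def2-SVP to PBE0-D3(BJ)/def2-TZVP//B3LYP-D3(BJ)/def2-SVP raises the barrier, counted from the separated molecules, by 1.2 kcal/mol. The next comparison is of the same kind. In electronic energy in the gas phase, the change from B3LYP-D3(BJ)/def2-SVP to ωB97X-D/def2-TZVP//B3LYP-D3(BJ)/def2-SVP raises the barrier, counted from the separated molecules, by 5.3 kcal/mol.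

The medium comes last, with the method back at the geometry's own. The first solvent gets two continuum treatments. At B3LYP-D3(BJ)/def2-SVP, in electronic energy, a conductor-like polarizable continuum model of acetonitrile in place of the gas phase raises the barrier, counted from the separated molecules, by 3.3 kcal/mol. At B3LYP-D3(BJ)/def2-SVP, in electronic energy, the SMD (solvation model based on density) continuum model of acetonitrile in place of the gas phase raises the barrier, counted from the separated molecules, by 2.1 kcal/mol. The second solvent gets the same two treatments. At B3LYP-D3(BJ)/def2-SVP, in electronic energy, a conductor-like polarizable continuum model of toluene in place of the gas phase raises the barrier, counted from the separated molecules, by 1.8 kcal/mol. At B3LYP-D3(BJ)/def2-SVP, in electronic energy, the SMD (solvation model based on density) continuum model of toluene in place of the gas phase moves the barrier, counted from the separated molecules, by 0.9 kcal/mol: the two values count as about the same.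

Where does the step lead, once both new bonds stand? The step carries a 16.0 kcal/mol reaction energy in electronic energy between the minima at the two ends of the path at ωB97M-V/def2-TZVP//B3LYP-D3(BJ)/def2-SVP in the gas phase. The path shows a 22.9 kcal/mol reaction energy in electronic energy between the minima at the two ends of the path at B3LYP-D3(BJ)/def2-SVP in the gas phase.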